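The bonds to be made in `C[C:8]#[N+:1][S-:3].CC(C)(C)[C:4]#[CH:9]>>CC(C)(C)[c:4]1[s:3][n:1][c:8](C)[cH:9]1` are two, C8-C9 and S3-C4. None has to be broken outright: C8-N1 and C9-C4, each a triple bond as drawn on the left, stand as ring bonds on the right.

What does each partner bring to those bonds? In `C[C:8]#[N+:1][S-:3]` the reacting chain runs C8, N1, S3, with a formal positive charge on N1, a formal negative charge on S3 and a methyl group on C8. In `[CH:9]#[C:4]C(C)(C)C`, C9 carries a hydrogen and C4 carries the tert-butyl group. C8 pairs with C9 and S3 pairs with C4, so a ring closes through S3, N1, C8, C9 and C4. The product `Cc1cc(C(C)(C)C)sn1` is a five-membered ring, with the tert-butyl group on the carbon next to sulfur and the methyl group on the carbon next to nitrogen.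

The step drawn here, read from left to right, is a 1,3-dipolar cycloaddition of a nitrile sulfide to an alkyne.

Where do the structures of the calculation come from? The saddle point and the minima on both sides were optimised at B3LYP-D3(BJ)/def2-SVP, and each other level named below is a single point on those geometries. That leaves these questions open. How high is the barrier at B3LYP-D3(BJ)/def2-SVP? What do M06-2X/def2-TZVP and ωB97X-D/def2-TZVP give for it? By how much does each differ from the number at the geometry's own level?

Take the geometry's own level. Barriers are counted from the separated molecules; unless something else is named they are given in electronic energy, in the gas phase, at B3LYP-D3(BJ)/def2-SVP. For the step as drawn the calculation arrives at a barrier of 6.2 kcal/mol in electronic energy above the separated molecules at B3LYP-D3(BJ)/def2-SVP in the gas phase.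

Now the single points, one level after the other. The first returns a barrier of 12.8 kcal/mol in electronic energy above the separated molecules at M06-2X/def2-TZVP//B3LYP-D3(BJ)/def2-SVP in the gas phase. The second returns a barrier of 13.2 kcal/mol in electronic energy above the separated molecules at ωB97X-D/def2-TZVP//B3LYP-D3(BJ)/def2-SVP in the gas phase.

What lies between the two sides of the equation? The geometry's own level brings a reaction energy in electronic energy between the separate, relaxed molecules of the two sides at B3LYP-D3(BJ)/def2-SVP in the gas phase that comes to -80.6 kcal/mol. The first single point returns a reaction energy in electronic energy between the separate, relaxed molecules of the two sides at M06-2X/def2-TZVP//B3LYP-D3(BJ)/def2-SVP in the gas phase that comes to -78.5 kcal/mol. The second returns a reaction energy in electronic energy between the separate, relaxed molecules of the two sides at ωB97X-D/def2-TZVP//B3LYP-D3(BJ)/def2-SVP in the gas phase that comes to -83.1 kcal/mol.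

How far does each single point stand from the geometry's own level for the barrier? Going from B3LYP-D3(BJ)/def2-SVP to M06-2X/def2-TZVP//B3LYP-D3(BJ)/def2-SVP, in electronic energy in the gas phase, raises the barrier, counted from the separated molecules, by 6.5 kcal/mol. For the second single point, going from B3LYP-D3(BJ)/def2-SVP to ωB97X-D/def2-TZVP//B3LYP-D3(BJ)/def2-SVP, in electronic energy in the gas phase, raises the barrier, counted from the separated molecules, by 7.0 kcal/mol.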